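What sits on the reacting atoms in `C/[C:4](=[N:3]\c1cc(F)cc(F)c1)[O:6][c:8]1ccccc1>>C[C:4]([N:3](c1cc(F)cc(F)c1)[c:8]1ccccc1)=[O:6]`? C4 carries a methyl group, a double bond to N3 and a single bond to O6. N3 carries a phenyl ring with two fluorine atoms, both meta to the ring carbon bonded to N3. O6 carries an unsubstituted phenyl ring, attached through its ring carbon C8. Each ring has six carbon atoms, and neither side of the arrow shows a formal charge.

What stays in place? Nothing is added and nothing leaves: reactant and product contain the same atoms, so the reaction is an isomerisation. The methyl group stays on C4, and the fluorinated ring stays on N3. The two fluorine atoms stay on their ring.

Where does the unsubstituted phenyl ring go? In the product it stands on N3, which now bears both aryl rings and C4. C8 starts on O6 and ends on N3, and these two atoms are both attached to C4. O6 is left bonded to C4 alone.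

What becomes of the double bond? In the reactant it lies between C4 and N3, and in the product it lies between C4 and O6. O6-C4 rises to a double bond, and C4-N3 drops to a single bond. The product is an amide, with an acetyl group and two aryl rings on N3.

What changes at C8? C8-N3 forms and C8-O6 breaks, both at this one ring carbon. The ring bonds at C8 stay as drawn.

How high is the barrier of this step?

Energies are electronic, at B3LYP-D3(BJ)/def2-SVP; the barrier is counted from the minimum at the reactant end of the path; each number in a solvent rests on single points at the gas-phase geometries and is set against the gas phase; 0.5 kcal/mol or less counts as about the same. The calculation gives the transfer of C8 from O6 to N3 a barrier of 42.5 kcal/mol in the gas phase.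

Acetonitrile lowers the barrier by 1.1 kcal/mol in the conductor-like model and lowers it by 1.6 kcal/mol in SMD. Toluene lowers the barrier by 0.6 kcal/mol in the conductor-like model and lowers it by 1.1 kcal/mol in SMD. In the conductor-like model the barrier comes out about the same in acetonitrile and in toluene: 0.5 kcal/mol apart.

By charge is meant the IAO charge. The labelled atoms are N3, the nitrogen bearing the fluorinated ring; C4, the carbon bearing the methyl group; O6, the oxygen on C4; and C8, the phenyl ring carbon: at them C8-N3 forms, C8-O6 breaks, O6-C4 rises to a double bond and C4-N3 drops to a single bond. At the transition state the labelled atoms bear about as much charge, signs aside, as at the reactant end of the path. Of every 100 steps computed alike whose labelled atoms bear about as much charge, signs aside, at the transition state, acetonitrile in the conductor-like model lowers the barrier in 46, leaves it about the same in 36 and raises it in 18: this step is one of the 46 with the lower barrier; in SMD acetonitrile lowers this step's barrier.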